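I begin at the reactant end of the path, where every bond stands as drawn. The reaction is `F[c:4]1nc[cH:2][n:8][n:7]1.COc1cccc(C[C:9]#[CH:3])c1>>COc1cccc(C[c:9]2[cH:2]cn[c:4](F)[cH:3]2)c1.[N:8]#[N:7]`. I read the left side. `F[c:4]1nc[cH:2][n:8][n:7]1` is a six-membered ring with three nitrogen atoms. C4 carries the fluorine and is bonded to N7. N7 is bonded to N8, and N8 is bonded to C2, which carries a hydrogen. The other partner, `[CH:3]#[C:9]Cc1cccc(OC)c1`, has a triple bond between C9 and C3. C3 carries a hydrogen. C9 carries a methylene group, and that group leads to a benzene ring with a methoxy group. Now the right side. The new six-membered ring holds one nitrogen atom, and the fluorine is still on C4. I walk round that ring: C4, C3, C9, C2, then the two unlabelled ring atoms that came with the left partner. So C4-C3 forms and C2-C9 forms. C4-N7 breaks and N8-C2 breaks. N7 and N8 leave as dinitrogen, `N#N`. That is my inventory: two bonds form, two bonds break.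

As drawn, from left to right, this step is a Diels-Alder reaction of a triazine or pyridazine with an alkyne in which dinitrogen leaves in the same kinetic step. From the saddle point the path followed at this level leads down to the aromatic ring and dinitrogen; at the bicyclic adduct's geometry, far below the saddle point, it crosses a nearly flat shelf, falling only a little, without stopping at a minimum: on this path cycloaddition and loss of dinitrogen are one step.

I fix my terms now. The level is B3LYP-D3(BJ)/def2-SVP in the gas phase, the energies are given in electronic energy and a barrier is counted from the complex of the two partners, unless something else is named. By bond order is meant the Wiberg bond order in the IAO basis, by charge the IAO charge.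

Where does the transition state lie? The transition state is reached at 13% of the stretch of the path in which the bonds change. Is that early or late? Early or late is judged here by the bond orders: on average the four forming and breaking bonds have come 20% of their way at the transition state (early under 40%, late over 60%), which makes it early; the place on the way, in per cent of the stretch, is a second measure. How high is it? The climb comes out as a barrier of 28.4 kcal/mol in electronic energy above the complex of the two partners at B3LYP-D3(BJ)/def2-SVP in the gas phase. Beside it stands a barrier of 29.5 kcal/mol in electronic energy above the complex of the two partners at ωB97M-V/def2-TZVP//B3LYP-D3(BJ)/def2-SVP in the gas phase.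

Next I look at C4-C3 and C2-C9, and at C4-N7 and N8-C2 in the same ring. The point at 25% of the stretch of the path in which the bonds change has an electronic energy at B3LYP-D3(BJ)/def2-SVP in the gas phase of 11.6 kcal/mol above the complex of the two partners, with 1.76 Å for C4-C3 (bond order 0.78), 1.93 Å for C2-C9 (0.69), 1.45 Å for C4-N7 (1.00), 1.44 Å for N8-C2 (1.07).

Do the bonds change together or one after the other? Along the path C4-C3 changes before C4-N7. I take the other pair of bonds too. Along the path N8-C2 lags behind C2-C9. And the two breaking bonds, how do they stand to each other? Along the path N8-C2 and C4-N7 change together. Where does C4-C3 reach the middle of its change? C4-C3 has made half of its change by 21% of the stretch of the path in which the bonds change. And C4-N7? C4-N7 has made half of its change by 73% of that stretch. I commit to the overall shape. The path runs in two stages through a single transition state, with no minimum between them.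

I turn to C4-N7 and N8-C2 once more, with C4-C3 and C2-C9 beside them. The point at 98% of the stretch of the path in which the bonds change has an electronic energy at B3LYP-D3(BJ)/def2-SVP in the gas phase of 57.6 kcal/mol below the complex of the two partners, with 1.42 Å for C4-C3 (bond order 1.27), 1.42 Å for C2-C9 (1.30), 2.27 Å for C4-N7 (0.09), 2.31 Å for N8-C2 (0.09). At 98% of that stretch the path is not yet at its end: the energy there lies 33.5 kcal/mol above the minimum at the product end of the path. The step has a reaction energy that comes to -91.1 kcal/mol in electronic energy between the minima at the two ends of the path at B3LYP-D3(BJ)/def2-SVP in the gas phase.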